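What does this vinyl ether do when its three-carbon chain shifts onto the phenyl ring, and how far does its barrier differ from one calculation to the next?

Let us begin with the drawing: `C=CO[C@H:5]([CH:10]=[CH2:4])[O:9][c:12]1[cH:1][cH:8][cH:13][cH:11][cH:6]1>>C=CO/[CH:5]=[CH:10]/[CH2:4][C@H:1]1[C:12](=[O:9])[CH:6]=[CH:11][CH:13]=[CH:8]1`. Look at C5 in the reactant. It carries one hydrogen and three groups: a vinyloxy group, a vinyl group whose carbons are C10 and C4, and the oxygen O9. O9 is bonded to C12, a carbon of the phenyl ring, and the two ring carbons next to C12 are C1 and C6. Walk along the chain from the vinyl end and you pass C4, C10, C5, O9, C12 and C1. C4 and C1 are the two ends of that chain, and in the product they are bonded to each other, with C4 a methylene group standing on C1.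

So C1-C4 forms, and in the middle of the chain O9-C5 breaks. The rest of the drawing comes from those two changes. In the chain, C5-C10 rises to a double bond and C10-C4 drops to a single bond. At the oxygen, C12-O9 rises to a double bond and C1-C12 drops to a single bond, and O9 is now a ketone oxygen. Around the ring, C1-C8 drops to a single bond, C8-C13 rises to a double bond, C13-C11 drops to a single bond, C11-C6 rises to a double bond and C6-C12 drops to a single bond. The ring of the product is still six-membered, and it is now a cyclohexadienone: C1 keeps its hydrogen and also bears the chain. The vinyloxy group stays on C5, and no bond in it changes. All of this belongs to one step. At the saddle point of that step, C1, C4, C5, C10, C12 and O9 form a ring of six atoms in a boat shape, and a bond that changes lies outside it.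

No structure was relaxed in a solvent: each number there rests on single points at the gas-phase geometries and is set against the gas phase; energies are electronic, at B3LYP-D3(BJ)/def2-SVP, the barrier counted from the minimum at the reactant end of the path; 0.5 kcal/mol or less counts as about the same. For this step the calculation finds a barrier of 32.6 kcal/mol in the gas phase. The conductor-like model lowers the barrier by 2.1 kcal/mol in acetonitrile and lowers it by 1.1 kcal/mol in toluene. SMD lowers the barrier by 1.9 kcal/mol in acetonitrile and lowers it by 0.9 kcal/mol in toluene. For each solvent the two continuum models, the conductor-like one and SMD, give barriers within 0.5 kcal/mol of each other. Charges are IAO charges.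

The labelled atoms are the phenyl ring carbons C1, C6, C8, C11, C12 and C13, the oxygen O9 and the chain carbons C4, C5 and C10, and the bonds that change at them are C1-C4, O9-C5, C12-O9, C5-C10, C1-C12, C10-C4, C1-C8, C8-C13, C13-C11, C11-C6 and C6-C12. At the transition state the labelled atoms bear 0.13 e more charge, signs aside, than at the reactant end of the path. Of every 100 steps computed alike whose labelled atoms bear over 0.10 e more charge, signs aside, at the transition state, acetonitrile in the conductor-like model lowers the barrier in 64, leaves it about the same in 21 and raises it in 15: this step is one of the 64 with the lower barrier; in SMD acetonitrile lowers this step's barrier. For steps much like this one the more reliable ωB97M-V/def2-TZVP puts the gas-phase barrier about 8 kcal/mol higher than B3LYP-D3(BJ)/def2-SVP does, which would make it about 41 kcal/mol for this step.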